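`O=[C:5]=[CH:6]Cl.CC(C)[CH:2]=[C:3]=O`

Start with what hangs on the carbons that matter: a chlorine sits on C6 of chloroketene, `O=[C:5]=[CH:6]Cl`, and an isopropyl group sits on C2 of isopropylketene, `CC(C)[CH:2]=[C:3]=O`. Each of these two carbons also carries one hydrogen and is double-bonded to a ketene carbon, C5 in chloroketene and C3 in isopropylketene. One molecule stands on the product side, `CC(C)[C@H:2]1[C:5](=O)[C@H:6](Cl)[C:3]1=O`. As drawn, from left to right, this step is a [2+2] cycloaddition of two ketenes to a cyclobutane-1,3-dione. As a synthetic chemist, I want to know which carbon ends up tied to which, and the labels settle that. C6-C3 forms, joining the chlorine-bearing carbon to the ketene carbon of isopropylketene. C5-C2 forms, joining the ketene carbon of chloroketene to the isopropyl-bearing carbon. Each new bond therefore runs from the substituted end of one molecule to the carbonyl end of the other, and the two carbonyl carbons, C5 and C3, end up opposite each other in the ring. Inside the old ketene units, C6-C5 drops to a single bond and C2-C3 drops to a single bond. C2 and C6 are drawn with a defined configuration in the product, and neither is a stereocentre in the ketenes.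

The geometries, the harmonic frequencies and the energies all come from one level, B3LYP-D3(BJ)/def2-SVP in the gas phase; a reaction energy here is the product side's energy less the reactant side's, taken between the separate, relaxed molecules of the two sides; the class is one in which two molecules become one; free energies are for ideal gases at 298.15 K, each species at 1 atm. In electronic energy the reaction energy is -33.2 kcal/mol, in free energy -17.1 kcal/mol: this step's correction comes to +16.1 kcal/mol. Two molecules end as one, so free motion has turned into vibration: the entropy term alone comes to +13.5 kcal/mol; beside the entropy term stands +2.6 kcal/mol of zero-point energy and thermal enthalpy. Whatever the class, over 22,021 computed steps in which two molecules become one, the largest with 28 non-hydrogen atoms, the correction has a median of +18.1 kcal/mol, and four in five lie between +16.1 kcal/mol and +19.7 kcal/mol; for a step whose class is not counted, that gives: electronic reaction energy plus 18.1 kcal/mol, margin 2.0 kcal/mol. The margin is too narrow for some kinds of joining, though, whose correction is only about 15 kcal/mol. Among 52 counted steps of this class the median correction is +16.6 kcal/mol; +15.8 kcal/mol to +17.3 kcal/mol holds four in five; the step told here stands inside that range. Knowing the class sharpens the estimate: add 16.6 kcal/mol to the electronic reaction energy of a further step to reach the one in free energy, margin 0.8 kcal/mol, as far as that range reaches from the median; the two margins come from how far the corrections scatter; the error of the level itself is in neither. On this step, by the count of molecules alone, -33.2 kcal/mol plus 18.1 kcal/mol gives -15.1 kcal/mol, 2.0 kcal/mol from the computed -17.1 kcal/mol: inside the count's margin of 2.0 kcal/mol. The class's rule on this step: -33.2 kcal/mol plus 16.6 kcal/mol gives -16.6 kcal/mol, 0.5 kcal/mol from the computed -17.1 kcal/mol, inside the class's margin of 0.8 kcal/mol; of the two the class's rule lands nearer.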